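Notes to self on this step, starting with what stands on the reacting atoms. The reaction as drawn is `[BH3-:5][NH3+:4].CN(C)c1ccc([CH:6]=[O:3])cc1>>[BH2:5][NH2:4].CN(C)c1ccc([CH2:6][OH:3])cc1`.

Left side, two molecules. The first is ammonia borane, `[BH3-:5][NH3+:4]`. B5 and N4 are joined by a single bond, boron carries a formal minus and nitrogen a formal plus. Boron has three hydrogens, one of them named H5. Nitrogen has three hydrogens, one of them named H4. No other group stands on either atom.

The second is an aldehyde, `CN(C)c1ccc([CH:6]=[O:3])cc1`. C6 carries one hydrogen, a double bond to O3 and the benzene ring. The ring has a dimethylamino group at the position opposite C6. O3 carries nothing but its bond to C6.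

Right side, again two molecules. The alcohol `CN(C)c1ccc([CH2:6][OH:3])cc1` has the former H5 on C6 and the former H4 on O3, so C6 now carries two hydrogens and O3 carries one. What is left of ammonia borane is `[BH2:5][NH2:4]`, with two hydrogens on boron, two on nitrogen and no formal charges.

So which bonds have to change? Two bonds must form, H5-C6 and H4-O3, and two must break, B5-H5 and H4-N4. The hydrogen on the formally negative atom ends up on carbon, and the hydrogen on the formally positive atom ends up on oxygen. B5 is bonded to N4, and C6 is bonded to O3. All of this is one step with one saddle point. No bond of the ring or of the dimethylamino group changes, and the remaining hydrogens on boron and nitrogen stay where they are drawn.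

No structure was relaxed in a solvent: each number there rests on single points at the gas-phase geometries and is set against the gas phase; energies are electronic, at B3LYP-D3(BJ)/def2-SVP, the barrier counted from the complex of the two partners; 0.5 kcal/mol or less counts as about the same.

The calculation gives a barrier of 18.0 kcal/mol in the gas phase.

With the conductor-like model, acetonitrile raises the barrier by 4.1 kcal/mol; toluene raises it by 2.3 kcal/mol.

With SMD, acetonitrile raises the barrier by 5.1 kcal/mol; toluene raises it by 2.7 kcal/mol.

The two continuum models part most for acetonitrile: SMD gives a barrier 1.0 kcal/mol higher than the conductor-like model.

Charges are IAO charges.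

The named atoms as drawn are the aldehyde carbon C6, its oxygen O3, the boron B5, the nitrogen N4 and the two hydrogens H4 and H5; at them H5-C6 and H4-O3 form, B5-H5 and H4-N4 break, and C6-O3 drops to a single bond.

The named atoms bear about as much charge, whatever its sign, at the transition state as at the reactant end of the path.

Take 100 steps computed alike whose named atoms bear about as much charge, signs aside, at the transition state: acetonitrile in the conductor-like model lowers the barrier in 47 of them, leaves it about the same in 35 and raises it in 18; this step is among the 18 with the higher barrier; in SMD acetonitrile raises this step's barrier.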